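Which groups sit at the reacting atoms? In `C[C:9](C)=[CH:1]c1ccncc1`, C9 carries two methyl groups, and C1 carries one hydrogen and a pyridine ring, attached at the ring carbon opposite the ring nitrogen. In `[CH2:5]=[S+:6][O-:2]`, C5 is a methylene end doubly bonded to S6, and S6, with a formal positive charge, bears O2, with a formal negative charge.

What stands on the other side? One molecule, `C[C:9]1(C)[O:2][S:6][CH2:5][C@@H:1]1c1ccncc1`, with a ring of five atoms that runs C9, O2, S6, C5, C1.

As drawn, from left to right, this step is a 1,3-dipolar cycloaddition of a sulfine (a thiocarbonyl oxide) to an alkene.

Which bonds are new? C5-C1 forms, joining the methylene end to the carbon that bears the pyridine ring. O2-C9 forms, joining the oxygen to the carbon that bears the methyl groups.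

What becomes of the double bonds? C1-C9 drops to a single bond, and C5-S6 drops to a single bond.

What is drawn at the sulfur and the oxygen on the product side? Neither S6 nor O2 carries a formal charge there. S6 has single bonds to O2 and C5, and O2 has single bonds to S6 and C9.

What is drawn at C1? It is a stereocentre, shown with one configuration.

Reaction energies are differences between the separate, relaxed molecules of the two sides; the geometries come from B3LYP-D3(BJ)/def2-SVP and stay the same at both levels; the comparison is of electronic energies in the gas phase. At B3LYP-D3(BJ)/def2-SVP this step's reaction energy is -45.9 kcal/mol; at ωB97M-V/def2-TZVP it is -38.0 kcal/mol; that is a shift of +7.9 kcal/mol. Within the class, over 512 counted steps, the median shift is +8.1 kcal/mol, with eight of ten between +6.5 kcal/mol and +9.6 kcal/mol; this step is among those counted and lies inside that span. As to a further step of the class, the reaction energy at ωB97M-V/def2-TZVP is estimated as the one at B3LYP-D3(BJ)/def2-SVP plus 8.1 kcal/mol, allowing 1.6 kcal/mol, that span's farthest reach from its median; the margin tells how well the one level can stand in for the other in this class, not how accurate either is. Worked on this step, -45.9 kcal/mol plus 8.1 kcal/mol makes -37.8 kcal/mol, where ωB97M-V/def2-TZVP gives -38.0 kcal/mol, 0.2 kcal/mol away, inside the margin.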